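In `COC/[CH:5]=[CH:9]/[CH2:2][N:1]=[N+:7]=[N-:8]>>COC[C@H:5]([CH:9]=[CH2:2])[N:8]=[N+:7]=[N-:1]` the bond to be made is N8-C5 and the bond to be broken is N1-C2. As drawn, from left to right, this step is a [3,3]-sigmatropic shift of an allylic azide (Winstein rearrangement). In the reactant, C2 is a methylene carbon carrying the azide group through N1, with N7 in the middle of that group and N8 at its terminus. C2 is bonded to C9, and C9 and C5 share a trans double bond. C5 carries one hydrogen and a methoxymethyl group. In the product, N8 is the nitrogen on carbon and N1 the terminal nitrogen. C2-C9 rises to a double bond, and C9-C5 drops to a single bond, which leaves C2 as the terminal methylene of a vinyl group on C5. C5 then bears hydrogen, the methoxymethyl group, that vinyl group and the azide group, and is a stereocentre, drawn as one enantiomer. Every structure stays as optimised in the gas phase; a solvent model changes the energy alone; one level serves throughout, B3LYP-D3(BJ)/def2-SVP, and the energies are electronic; a barrier is counted from the reactant at its lowest located minimum. For this step a barrier of 23.0 kcal/mol in the gas phase stands beside one of 22.4 kcal/mol in a conductor-like polarizable continuum model of toluene, a shift of -0.6 kcal/mol with the change of medium. In the class as counted, 140 steps, eight of ten shifts lie from -1.4 kcal/mol to -0.4 kcal/mol, around a median of -0.9 kcal/mol; this step is one of the counted; it lies within that span. Where a further step of this class comes in, the barrier in the conductor-like model of toluene is estimated as the one in the gas phase less 0.9 kcal/mol, plus or minus 0.5 kcal/mol (so far does the span reach from its median); that margin is on the change of medium alone; with 0.5 kcal/mol of margin on 0.9 kcal/mol, eight cases of ten share the sign of the shift, while its size runs from -1.4 kcal/mol to -0.4 kcal/mol. Carried out on this step, the rule gives 23.0 kcal/mol less 0.9 kcal/mol, that is 22.1 kcal/mol, while the conductor-like model of toluene gives 22.4 kcal/mol; the two lie 0.3 kcal/mol apart, inside the margin; had nothing been taken off, 0.6 kcal/mol would lie between the two.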